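Student: For `[N-:1]=[N+:5]=[O:6].C[C:2](CC#N)=[CH2:7]>>C[C@:2]1(CC#N)[N:1]=[N:5][O:6][CH2:7]1`, how high is the barrier, and what does the transition state look like?

Tutor: The forecaster's first thought on seeing these structures was that the linear chain of two nitrogens and an oxygen would react sluggishly. Before we follow that thought, let us read the drawing together. The step drawn here, read from left to right, is a 1,3-dipolar cycloaddition of nitrous oxide to an alkene. Partner A is `[N-:1]=[N+:5]=[O:6]`, which bears N1, N5 and O6, and partner B is `[CH2:7]=[C:2](C)CC#N`, which bears C2 and C7. C2 carries a methyl group and a cyanomethyl group, and C7 is the methylene end of the double bond. O6-C7 forms and N1-C2 forms, and a five-membered ring closes. In that ring, O6-N5 drops to a single bond and C7-C2 drops to a single bond.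

Now back to the forecaster, who had only this drawing to go on. The forecaster reasoned that the frontier orbitals of the chain would lie far from those of a simple alkene. It reasoned that electron exchange would be weak in both directions. The forecaster judged that the groups on C2 would neither strongly help nor hinder. The forecaster concluded that this weak exchange would govern the barrier. The forecaster guessed a figure for that barrier, counted from the complex of the two molecules.

For the geometry, the two forming bonds should differ somewhat in length. The forecaster reasoned that bonding to the disubstituted carbon C2 would be impeded, which would lengthen N1-C2. It expected the oxygen end to be the less reactive terminus and to fall behind in bonding. It thought that these two effects would partly cancel. The forecaster expected O6-C7 to be somewhat the longer of the two. The forecaster judged that the transition state should sit centrally along the path.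

That is as far as the structures can take anyone, so let us turn to the calculation. The path runs in one stage, and its saddle point has a single imaginary frequency of 450i cm-1. Start with the oxygen end of the new ring, where the optimised structure has an O6-C7 distance of 2.06 Å at the transition state. The forecast of 2.20 Å for O6-C7 is 0.14 Å longer than the calculated value and counts as a hit. Move across to the nitrogen end, and the same structure has an N1-C2 distance of 2.03 Å. The forecast of 2.12 Å for N1-C2 is 0.09 Å longer than the calculated value and counts as a hit. For comparison, the finished ring holds an O6-C7 distance of 1.44 Å at the product end of the path and an N1-C2 distance of 1.49 Å.

Lengths alone leave open how far the bonding has come, so we need a second measure. Here, by bond order is meant the Wiberg bond order in the IAO basis, by charge the IAO charge, at B3LYP-D3(BJ)/def2-SVP. The two new bonds appear at the saddle point as O6-C7 with a bond order of 0.36 at the transition state and N1-C2 with a bond order of 0.41. Inside the two molecules, the same point has O6-N5 with a bond order of 1.39, C7-C2 with a bond order of 1.46 and N1-N5 with a bond order of 2.09. Expressed as progress, O6-C7 stands at 38% of its change in bond order, and N1-C2 stands at 43% of its change in bond order. On average the two forming bonds stand at 41% of their change in bond order. The blind forecast that the transition state would be central holds: the saddle point is central.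

Next, ask where the electrons go. Partner B has given up 0.15 e of charge at the transition state, and partner A has taken up 0.15 e of charge at the transition state. On the alkene carbons, C7 carries -0.31 e on C7 at the reactant end of the path and then -0.21 e on C7 at the transition state. Its neighbour C2 carries 0.04 e on C2 at the reactant end of the path and then 0.04 e on C2 at the transition state. Turning to the frontier orbitals, the gap from the HOMO of partner B to the LUMO of partner A at B3LYP-D3(BJ)/def2-SVP, 7.0 eV, is smaller than the gap from the HOMO of partner A to the LUMO of partner B at B3LYP-D3(BJ)/def2-SVP, 9.1 eV.

That leaves the energies, and we need their convention. Throughout, energies are given in electronic energy at ωB97M-V/def2-TZVP//B3LYP-D3(BJ)/def2-SVP in the gas phase and a barrier is counted from the complex of the two partners, unless something else is named. Over the whole step, the calculation finds a -9.2 kcal/mol reaction energy in electronic energy between the minima at the two ends of the path at ωB97M-V/def2-TZVP//B3LYP-D3(BJ)/def2-SVP in the gas phase. The cost of reaching the saddle point can be split between the molecules. Here, the 34.9 kcal/mol of electronic energy to distort partner A, the 10.4 kcal/mol of electronic energy to distort partner B and the electronic interaction energy of -20.2 kcal/mol between them add up to the barrier of 25.1 kcal/mol in electronic energy above the separated molecules at B3LYP-D3(BJ)/def2-SVP in the gas phase. Now for the height you asked about: the computed path has a barrier of 32.7 kcal/mol in electronic energy above the complex of the two partners at ωB97M-V/def2-TZVP//B3LYP-D3(BJ)/def2-SVP in the gas phase. The blind forecast of 28.0 kcal/mol for the barrier in electronic energy above the complex of the two partners at ωB97M-V/def2-TZVP//B3LYP-D3(BJ)/def2-SVP in the gas phase lies 4.7 kcal/mol under the calculated value.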